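Picture yourself in the forecaster's seat. What lay before it? Two drawn molecules, the bonds that change, the method and the medium; of the calculation itself it saw nothing. To give the two molecules their names, partner A is `[N-:5]=[N+:3]=[N:6]c1ccc(C(F)(F)F)cc1`, which bears N3, N5 and N6, and partner B is `C[C:2]#[C:8]CO`, which bears C2 and C8. You can read the connectivity off the drawing. N6 carries the aryl ring, which has a trifluoromethyl group opposite to the nitrogen. N3 is the middle nitrogen and N5 the terminal one. On the other molecule C2 bears a methyl group and C8 a hydroxymethyl group. The whole change is `FC(F)(F)c1ccc([N:6]=[N+:3]=[N-:5])cc1.C[C:2]#[C:8]CO>>C[c:2]1[n:6](-c2ccc(C(F)(F)F)cc2)[n:3][n:5][c:8]1CO`. N6-C2 forms and N5-C8 forms, so a ring of five atoms closes, and nothing breaks.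

How did the forecaster go on from there? For the barrier, the forecaster reasoned that the trifluoromethyl group would pull electron density out of the azide and make it a somewhat better electrophilic partner. It thought that methyl and hydroxymethyl would be weak donors, so that neither alkyne carbon would be strongly activated. The forecaster argued that an internal alkyne should be harder to reach than a terminal one, so the barrier was expected at the upper end of what cycloadditions of this kind show. For the geometry, the forecaster assumed that the terminal nitrogen would engage the alkyne first, so the contact of N5 with C8 should be the shorter of the two. The aryl-bearing nitrogen was expected to have to bend and to give up conjugation with its ring, so its contact with C2 should stay the longer one. As for the place of the transition state, the forecaster pictured forming bonds that would still be stretched beside an azide that would already be bent and an alkyne that would already be distorted, and it concluded that the transition state would lie centrally between reactants and product.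

Now to the calculation, geometry first. What does the ring of five reacting atoms look like at the saddle point? The optimised structure has N6-C2 measuring 2.33 Å at the transition state, against N6-C2 measuring 1.38 Å at the product end of the path. On this distance, the blind forecast of 2.30 Å for N6-C2 at the transition state was 0.03 Å too short, which counts as a hit. The other closing contact appears as N5-C8 measuring 2.08 Å, and the ring at the end of the path shows N5-C8 measuring 1.37 Å at the product end of the path. The blind forecast of 2.15 Å for N5-C8 at the transition state was 0.07 Å too long, which counts as a hit.

How high is the climb? You need a convention before any energy: barriers are counted from the separated molecules; unless something else is named they are given in electronic energy, in the gas phase, at ωB97X-D/def2-TZVP//B3LYP-D3(BJ)/def2-SVP. It helps to see where the cost arises, and the geometry level allows a split: the 20.0 kcal/mol of electronic energy to distort partner A, the 9.7 kcal/mol of electronic energy to distort partner B and the electronic interaction energy of -17.4 kcal/mol between them add up to the barrier of 12.3 kcal/mol in electronic energy above the separated molecules at B3LYP-D3(BJ)/def2-SVP in the gas phase. With the larger basis the calculation finds a 21.0 kcal/mol barrier in electronic energy above the separated molecules at ωB97X-D/def2-TZVP//B3LYP-D3(BJ)/def2-SVP in the gas phase. For the height, then, the blind forecast of 27.0 kcal/mol for the barrier in electronic energy above the separated molecules at ωB97X-D/def2-TZVP//B3LYP-D3(BJ)/def2-SVP in the gas phase was 6.0 kcal/mol too high.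

One question remains: how far along is the saddle point? A word on the measure comes first: the bond orders are of Wiberg's kind, in the IAO basis and the charges are IAO charges, at B3LYP-D3(BJ)/def2-SVP. Bond by bond, N6-C2 has made 18% of its change in bond order at the transition state, and N5-C8 has made 25% of its change in bond order. Over the pair, the two forming bonds have made 22% of their change in bond order on average. Concerning the position on the path, the blind forecast that the transition state would be central does not hold: the transition state is early.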